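`O=C(C(F)(F)F)[C:6]([CH:2]=[C:7]=[O:5])=[O:9].[CH2:10]=[O:3]`

Two bonds have to be made in this step, class: O9-C10 and C7-O3. No bond on the drawing has to break outright. Here is the reaction as drawn, with the labels you will need: `O=C(C(F)(F)F)[C:6]([CH:2]=[C:7]=[O:5])=[O:9].[CH2:10]=[O:3]>>O=C(C(F)(F)F)[C:6]1=[CH:2][C:7](=[O:5])[O:3][CH2:10][O:9]1`. The step drawn here, read from left to right, is a [4+2] cycloaddition of an alpha-oxoketene with a carbonyl compound to a 1,3-dioxin-4-one.

Start on the left with the alpha-oxoketene `[O:5]=[C:7]=[CH:2][C:6](=[O:9])C(=O)C(F)(F)F`. C7 is the ketene carbon: it carries O5 by one double bond and C2 by another. C2 holds one hydrogen and is joined to C6. C6 carries O9 as a ketone oxygen, and its remaining neighbour is a carbonyl carbon bearing the trifluoromethyl group. Read along the chain and you meet O9, C6, C2 and C7, four atoms in a row with O9 at one end and C7 at the other. The carbonyl compound `[CH2:10]=[O:3]` brings C10 and O3, joined by a double bond. Join O9 to C10 and C7 to O3, and a ring closes. The product on the right holds a six-membered ring.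

The drawing asks for more on the way there. C6-C2 rises to a double bond. O9-C6 drops to a single bond. C2-C7 drops to a single bond. C10-O3 drops to a single bond. The trifluoromethyl carbonyl group stays on C6, and O5 stays on C7.

Now for the path. The level is B3LYP-D3(BJ)/def2-SVP in the gas phase and the energies are given in electronic energy, unless something else is named; a barrier is counted from the complex of the two partners. Bond orders are Wiberg bond orders in the IAO basis.

Where does the transition state lie? The transition state comes at 33% of the stretch of the path in which the bonds change. Look there at O9-C10 and C7-O3, the two bonds you came to see. At 33% of the stretch of the path in which the bonds change the electronic energy at B3LYP-D3(BJ)/def2-SVP in the gas phase is 3.8 kcal/mol above the complex of the two partners, with O9-C10 at 2.21 Å (bond order 0.16), C7-O3 at 2.09 Å (0.21).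

And how high is the barrier? The calculation gives a barrier of 3.8 kcal/mol in electronic energy above the complex of the two partners at B3LYP-D3(BJ)/def2-SVP in the gas phase. Right beside it stands a barrier of 7.5 kcal/mol in electronic energy above the complex of the two partners at ωB97M-V/def2-TZVP//B3LYP-D3(BJ)/def2-SVP in the gas phase.

How far have the bond changes come at that transition state? Judged by how far the bond changes have come at the transition state, 17% on average (under 40% early, over 60% late), the transition state is early; the per cent of the stretch says where it lies on the way, which is another measure. The path runs in one stage.

Now turn again to O9-C10 and C7-O3, and keep your eye on the same two labels. At 96% of the stretch of the path in which the bonds change the electronic energy at B3LYP-D3(BJ)/def2-SVP in the gas phase is 21.6 kcal/mol below the complex of the two partners, with O9-C10 at 1.52 Å (bond order 0.84), C7-O3 at 1.43 Å (0.91). At 96% of that stretch the path is not yet at its end: the energy there lies 6.5 kcal/mol above the minimum at the product end of the path. The step has a -28.1 kcal/mol reaction energy in electronic energy between the minima at the two ends of the path at B3LYP-D3(BJ)/def2-SVP in the gas phase.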